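The question is which bonds change in the step `c1cccc2cc(c(/[CH:5]=[CH:1]/C(c3ccc(OC)cc3)=O)nc12)-c1ccc(OC)cc1.[CH:4]1=[CH:7]C[CH:3]=[CH:6]1>>[C@H:3]12C[C@H:7]([C@@H:1]([C@H:5]1c1c(cc3ccccc3n1)-c1ccc(cc1)OC)C(=O)c1ccc(OC)cc1)[CH:4]=[CH:6]2` and how high its barrier is.

The substrate has its double bond between C1 and C5. C1 bears a carbonyl group, whose carbon is attached to a methoxyphenyl ring. C5 bears a quinoline ring, bound through the ring carbon next to the ring nitrogen, and the neighbouring ring carbon of the quinoline carries a second methoxyphenyl ring. In the cyclopentadiene, double bonds join C3 to C6 and C4 to C7, a single bond joins C6 to C4, and a methylene group links C3 with C7. Each of these six reacting carbons carries one hydrogen.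

As drawn, the step is a Diels-Alder reaction.

Comparing the two sides as drawn, C5-C3 and C1-C7 form. C1-C5 drops to a single bond, C3-C6 and C4-C7 drop to single bonds, and C6-C4 becomes double. The new bond C1-C7 forms at the carbon with the carbonyl group, and C5-C3 at the carbon with the quinoline ring.

How high is the barrier, and where does the step finish?

A neural network potential named OrbMol v2 produced both energies and geometries. The potential was built to copy ωB97M-V/def2-TZVPD. A small network trained on related steps at the potential's target DFT level corrected geometries and energies alike.

Which of C5-C3 and C1-C7 is shorter at the transition state? In the calculation, C1-C7 at the saddle point, 2.28 Å, is longer than C5-C3, 2.15 Å. For comparison, the product has C5-C3 at 1.56 Å at the end of the path and C1-C7 at 1.57 Å at the product end.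

How much bond order do the changing bonds carry at that point? In what follows, charges and Wiberg bond orders are from GFN2-xTB. The optimised structure shows C5-C3 with a bond order of 0.35 at the saddle point and C1-C7 with a bond order of 0.27. In the substrate part there is C1-C5 with a bond order of 1.43. In the cyclopentadiene part there are C3-C6 with a bond order of 1.44, C4-C7 with a bond order of 1.48 and C6-C4 with a bond order of 1.40.

Which partner gives electrons? As for charge, the cyclopentadiene has given up electron density at the transition state, and the substrate has taken up electron density at the saddle point.

For the energies, gas-phase electronic energy is meant, measured from the isolated molecules. The calculation arrives at a barrier that comes to 9.6 kcal/mol. The step as a whole has an energy of reaction of -32.8 kcal/mol between the isolated, relaxed molecules of the two sides. The path was followed from a single starting conformer. The carbonyl group on the alkene lies away from the diene (exo), and the other approach is not told here.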